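In the step `NN(O)[CH:7]([C-:4]=[NH2+:8])[CH2:5]O>>NN(O)/[CH:7]=[C:4](\[NH2:8])[CH2:5]O`, the reacting carbon C7 carries one hydrogen and a nitrogen substituent, and that nitrogen bears a hydroxyl group and an amino group. C7 is also bonded to C4 and to C5, a methylene carbon with a hydroxyl group. C4 carries a formal negative charge and a double bond to N8, which bears two hydrogens and a formal positive charge. A class here gathers steps in which the same bonds change; in this step a carbon-carbon bond forms, a carbon-carbon bond breaks, a carbon-carbon single bond becomes a double bond and a carbon-nitrogen double bond becomes a single bond; its fellow members are steps that start from one molecule, from a public data set, recomputed here. For the class it counts which bonds change and which of them share an atom, nothing else in the molecule; no member has more than 10 non-hydrogen atoms. The reactant is an open chain with its two formal charges on the neighbouring atoms C4 and N8. In the step, the hydroxymethyl group migrates through its carbon C5 from C7 to the neighbouring C4: C5-C7 breaks and C5-C4 forms. At the saddle point C4, C5 and C7 form a three-membered ring, and N8 lies outside it. In the same step C4-N8 drops to a single bond and C4-C7 rises to a double bond. The product is a neutral open chain whose new bonds are C5-C4 and the double bond C4-C7. C4 now bears the amino group of N8 and the hydroxymethyl group, and as drawn N8 and the nitrogen on C7 lie on the same side of the double bond. Geometries from B3LYP-D3(BJ)/def2-SVP; on them electronic energies in the gas phase, barriers from the minimum at the reactant end of the path. 33.7 kcal/mol at B3LYP-D3(BJ)/def2-SVP, 38.0 kcal/mol at ωB97M-V/def2-TZVP: this step's barrier moves by +4.3 kcal/mol between the two. Among the 137 steps of its class computed alike the median move is +3.5 kcal/mol; between +1.8 kcal/mol and +5.4 kcal/mol lie eight of ten: this step lies inside that span. What to allow for on a next step of this class computed alike: 1.9 kcal/mol around the barrier at B3LYP-D3(BJ)/def2-SVP with the class's median added, as in eight of ten or more of these steps. If nothing is added, this step's barrier at B3LYP-D3(BJ)/def2-SVP is 4.3 kcal/mol off the one at ωB97M-V/def2-TZVP; the sum with the median, 37.2 kcal/mol, is 0.8 kcal/mol off, within the allowance. This step is one of the 137 steps counted.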